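What barrier belongs to the step `C[C@H](c1ccccc1Cl)[CH:8]=[O+:9][BH-:3](C)C>>C[C@H](c1ccccc1Cl)[CH2:8][O:9][B:3](C)C`, and what allowance does its class give on a next step? On the left, boron B3 carries two methyl groups and the hydrogen H3, and its fourth bond goes to the oxygen O9. O9 is doubly bonded to C8, and C8 bears one hydrogen of its own and a stereocentre. The step drawn here, read from left to right, is a hydride shift from boron to carbon in the Lewis adduct of a borane and a carbonyl compound.

The stereocentre is a carbon with a hydrogen, a methyl group and a benzene ring, and that ring has its chlorine on the carbon next to the point of attachment. C8 bears a hydrogen, so the carbonyl partner is an aldehyde. The adduct is drawn with a formal minus charge on B3 and a formal plus charge on O9, and these two cancel, so the molecule as a whole is neutral. B3 and C8 are both bonded to O9, and the hydrogen passes between them inside this one molecule. The B3-H3 bond breaks. The H3-C8 bond forms. C8-O9 drops to a single bond. The stereocentre, its methyl group and the chlorinated ring hold no bond that changes, and the configuration is drawn unchanged. New in the product are a methylene carbon at C8, which bears the former H3 and its own hydrogen, a boron B3 that bears the methyl groups and O9 with no formal charge, and an oxygen O9 singly bonded to both C8 and B3 with no formal charge.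

Barriers from the reactant at its lowest located minimum, in electronic energy, in the gas phase, on geometries optimised at B3LYP-D3(BJ)/def2-SVP. This step's barrier reads 13.2 kcal/mol at B3LYP-D3(BJ)/def2-SVP and 12.1 kcal/mol at B3LYP-D3(BJ)/def2-TZVP, a move by -1.1 kcal/mol. Among the 120 steps of its class computed alike the median move is -0.8 kcal/mol; between -1.4 kcal/mol and -0.3 kcal/mol lie eight of ten: this step lies inside that span. In eight of ten or more of these steps the class's median, added to the barrier at B3LYP-D3(BJ)/def2-SVP, gave the barrier at B3LYP-D3(BJ)/def2-TZVP to within 0.6 kcal/mol: on a next step of the class computed alike allow for that much. For this step too the sum came within the allowance: 12.4 kcal/mol, 0.3 kcal/mol from its barrier at B3LYP-D3(BJ)/def2-TZVP; without the median added the miss is 1.1 kcal/mol; this step is itself among the 120 steps counted.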